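The azide `Fc1ccc([N:3]=[N+:7]=[N-:5])cc1` carries its fluorophenyl ring on N3, with N7 in the middle of the nitrogen chain and N5 at the free end. The alkyne `CC(=O)OC[C:4]#[C:9]C` has a methyl group on C9 and an acetoxymethyl arm on C4, and in that arm a methylene stands between the triple bond and the ester oxygen. Neither alkyne carbon bears a hydrogen.

In what ways can these two partners join? Each way forms two bonds, and the azide can lie across the triple bond in two senses. Path 1 is drawn as `Fc1ccc([N:3]=[N+:7]=[N-:5])cc1.CC(=O)OC[C:4]#[C:9]C>>CC(=O)OC[c:4]1[n:5][n:7][n:3](-c2ccc(F)cc2)[c:9]1C`. There N3-C9 and N5-C4 form, and the aryl ring ends up beside the methyl group. Path 2 is drawn as `Fc1ccc([N:3]=[N+:7]=[N-:5])cc1.CC(=O)OC[C:4]#[C:9]C>>CC(=O)OC[c:4]1[n:3](-c2ccc(F)cc2)[n:7][n:5][c:9]1C`. There N3-C4 and N5-C9 form, and the aryl ring ends up beside the acetoxymethyl arm. Either product has a five-membered triazole ring of three nitrogens and two carbons. The two products differ only in where the substituents stand on that ring.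

What would one expect from the structures alone? The forecaster reasoned that the ester oxygen would withdraw electron density weakly by induction and leave C4 the slightly poorer end of the triple bond, probably a mistaken choice of end, since such a group tends to leave the far carbon, C9, the poorer one. The forecaster mistakenly thought that N5 would be the nucleophilic end of the azide and N3 the electrophilic one, whereas in an azide the substituted nitrogen is the nucleophilic end and the terminal nitrogen the electrophilic one. From these premises the forecaster argued that path 1 would suit the polarity of the two partners by pairing N5 with C4. On that view, path 2 would set them against each other. The forecaster judged that the methylene spacer would keep this effect small. The forecaster assumed that the aryl ring would be the largest group in the system and that the acetoxymethyl arm would be larger than a methyl group. Bringing those two groups to adjacent positions in path 2 should cost something in the approach. The forecaster expected that path 1 would have the lower barrier and that the gap between the paths would be small.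

What follows is electronic energy at ωB97M-V/def2-TZVP on geometries from B3LYP-D3(BJ)/def2-SVP in the gas phase, with each barrier counted from the separated molecules, wherever nothing else is named. On the order of the two barriers, the blind forecast that path 1 would have the lower barrier does not hold: the barrier in electronic energy above the separated molecules at ωB97M-V/def2-TZVP//B3LYP-D3(BJ)/def2-SVP in the gas phase on path 1, 19.0 kcal/mol, is higher than that on path 2, 17.4 kcal/mol. The blind forecast of 1.5 kcal/mol for the gap by which path 1 would lie below the other, both barriers taken in electronic energy above the separated molecules at ωB97M-V/def2-TZVP//B3LYP-D3(BJ)/def2-SVP in the gas phase, came out 3.1 kcal/mol too large.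

How far have the new bonds come at each transition state? By bond order is meant the Wiberg bond order in the IAO basis, by charge the IAO charge, at B3LYP-D3(BJ)/def2-SVP. The transition state is early in both paths. On path 1 the reacting atoms form a ring of five atoms at the transition state. N3-C9 at the transition state of path 1, 2.28 Å, is longer than N5-C4, 2.12 Å, and N5-C4 and N3-C9 are about equally far along at the transition state of path 1.

Path 2 poses the same question for the opposite pairing. N3-C4 at the transition state of path 2, 2.26 Å, is longer than N5-C9, 2.11 Å, and at the transition state of path 2, N5-C9 and N3-C4 are about equally far along.

With both geometries in view, how do the two barriers stand against each other? The barrier in electronic energy above the separated molecules at ωB97M-V/def2-TZVP//B3LYP-D3(BJ)/def2-SVP in the gas phase of path 1 lies 1.6 kcal/mol above that of path 2. Path 2 is favoured over path 1, of the paths computed.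

What do the reacting atoms carry at the two saddle points? On the azide side, the two paths are about the same in the charge on N3 and the charge on N5, all at the transition state. The alkyne carbons are where the charges can be set apart. Path 1 shows a charge of 0.01 e on C9 at the transition state of path 1 and a charge of -0.07 e on C4. Path 2 shows a charge of -0.04 e on C4 at the transition state of path 2 and a charge of -0.02 e on C9.

Do the two triazole products differ in energy as well? The reaction energy in electronic energy between the separate, relaxed molecules of the two sides at ωB97M-V/def2-TZVP//B3LYP-D3(BJ)/def2-SVP in the gas phase on path 1, -74.6 kcal/mol, is lower than that on path 2, -73.2 kcal/mol.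

One further pair of barriers remains to be set side by side. The barrier in electronic energy above the separated molecules at B3LYP-D3(BJ)/def2-SVP in the gas phase on path 2, 11.2 kcal/mol, is lower than that on path 1, 13.3 kcal/mol.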